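`Clc1ccccc1[N:2]=[N+:1]=[N-:8].O=C(C(F)(F)F)[CH:9]=[CH2:5]>>O=C(C(F)(F)F)[C@@H:9]1[N:8]=[N:1][N:2](c2ccccc2Cl)[CH2:5]1` and `N#Cc1cccc([N:2]=[N+:1]=[N-:8])c1.O=C(C(F)(F)F)[CH:9]=[CH2:5]>>N#Cc1cccc([N:2]2[N:1]=[N:8][C@@H:9](C(=O)C(F)(F)F)[CH2:5]2)c1`

Taken from left to right as drawn, each of the two reactions is a 1,3-dipolar cycloaddition of an azide to an alkene.

The 2-chlorophenyl member and the 3-cyanophenyl member differ in one group, the aryl ring on N2: in the 2-chlorophenyl member a chlorine atom stands on the ring carbon next to the one bonded to N2, and in the 3-cyanophenyl member a cyano group stands on a ring carbon separated from that carbon by one ring atom. The left-hand side of each reaction holds two separate molecules. One is the azide, a chain of three nitrogen atoms in which N2 carries the aryl ring, N1 a formal positive charge and N8 a formal negative charge. The other, common to both reactions, is an alkene with a double bond between the methylene end C5 and C9, which carries a carbonyl group bearing a trifluoromethyl group. The right-hand side holds one molecule with a ring of five atoms: N2, N1, N8, C9 and C5. N2-C5 forms and N8-C9 forms. N2-N1 drops to a single bond, and C5-C9 drops to a single bond. N1 and N8 carry no formal charges on the right-hand side, and the double bond of the ring lies between them. Every pair of atoms bonded on the left-hand side remains bonded on the right-hand side. The aryl ring stands directly on N2 on both sides, at the end of the azide chain on the left and on a ring atom on the right, so the changed group sits on an atom whose bonds change, with the chlorine atom and the cyano group further off on that aryl ring.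

Both reaction energies are defined alike: the difference between the separate, relaxed molecules of the two sides, with the left-hand side subtracted; neither the kind of energy nor the medium changes: each number is an electronic reaction energy in the gas phase; two reaction energies within 1.0 kcal/mol of each other are too close to call; otherwise the more negative one is named as the lower; reactants and products keep the structures optimised at B3LYP-D3(BJ)/def2-SVP, at whichever level their energy is computed. At B3LYP/def2-SVP, -17.8 kcal/mol is computed as the reaction energy of the 2-chlorophenyl member, -18.9 kcal/mol as that of the 3-cyanophenyl member: a difference of 1.1 kcal/mol, and the 3-cyanophenyl member lies lower. The 2-chlorophenyl member has a reaction energy of -24.3 kcal/mol at B3LYP-D3(BJ)/def2-SVP, the 3-cyanophenyl member one of -25.3 kcal/mol: too close to call, the difference being 1.0 kcal/mol. The difference, the 3-cyanophenyl member's reaction energy less the 2-chlorophenyl member's, is itself a reaction energy: that of a formal exchange, the 3-cyanophenyl member's reaction run forwards and the 2-chlorophenyl member's run backwards. As the level changes, the 2-chlorophenyl member's reaction energy shifts by -6.5 kcal/mol, the 3-cyanophenyl member's by -6.4 kcal/mol; the difference was -1.1 kcal/mol and becomes -1.0 kcal/mol: a change of 0.1 kcal/mol. Within the class (837 counted pairs from 758 reactions), this change of level shifts a reaction energy by 7.1 kcal/mol and the difference within a pair by 0.6 kcal/mol, median sizes; in eight pairs out of ten the difference changes by at most 1.2 kcal/mol; 578 pairs can be ranked at B3LYP/def2-SVP, and at B3LYP-D3(BJ)/def2-SVP the ranking is unchanged in 501, reversed in none and lost, as too close, in 77; this pair was itself counted for the class. If a pair is a new one of this class, no correction is applied: the difference at B3LYP/def2-SVP is taken over at B3LYP-D3(BJ)/def2-SVP, and eight times out of ten that misses by 1.2 kcal/mol or less; in 501 of the 578 ranked pairs the lower member stays the same; one reaction energy alone shifts by 7.1 kcal/mol in the median, at least double the 0.6 kcal/mol of a difference; what is measured is the change of level, not the error of either level. Carried over unchanged, this pair's difference would be off by 0.1 kcal/mol, within the 1.2 kcal/mol allowed; the 3-cyanophenyl member lies lower at B3LYP/def2-SVP, while at B3LYP-D3(BJ)/def2-SVP no lower member can be named.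

How often such an estimate holds was counted on some computed cases of the class; for further cases it may hold less often.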